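`[CH2:7]=[O+:1][O-:5].O=[N+]([O-])/[CH:2]=[CH:9]/C(F)(F)F`

Two bonds have to be made: C7-C9 forms and O5-C2 forms. Within the same step C7-O1 drops to a single bond and C9-C2 drops to a single bond. The three-atom partner `[CH2:7]=[O+:1][O-:5]` offers its methylene carbon C7 and its terminal oxygen O5, which carries the formal negative charge, while the central O1 carries the positive one. The alkene `O=[N+]([O-])/[CH:2]=[CH:9]/C(F)(F)F` bears the nitro group on C2 and the trifluoromethyl group on C9. Joining the ends as labelled closes a five-membered ring containing the O5-O1 linkage, `O=[N+]([O-])[C@@H:2]1[O:5][O:1][CH2:7][C@H:9]1C(F)(F)F`, and the transition state has the exo shape. How high does this saddle point lie, and how does the answer depend on the kind of energy and on the level at which it is quoted? A convention is needed to begin with: what follows is electronic energy at ωB97M-V/def2-TZVP on geometries from B3LYP-D3(BJ)/def2-SVP in the gas phase wherever nothing else is named, with each barrier counted from the separated molecules. Under that convention the saddle point has a barrier in electronic energy above the separated molecules at ωB97M-V/def2-TZVP//B3LYP-D3(BJ)/def2-SVP in the gas phase that comes to -7.8 kcal/mol. What does the vibrational ground state add? According to the frequencies, going from electronic energy to electronic energy with zero-point energy at B3LYP-D3(BJ)/def2-SVP in the gas phase raises the barrier, counted from the separated molecules, by 1.8 kcal/mol. On the reference energies this leads to a barrier in electronic energy with zero-point energy above the separated molecules at ωB97M-V/def2-TZVP//B3LYP-D3(BJ)/def2-SVP in the gas phase that comes to -6.1 kcal/mol. The enthalpy of activation is the difference in heat content between the transition state and its starting point, that is, electronic energy plus zero-point and thermal terms at the chosen temperature. The calculation finds a barrier in enthalpy above the separated molecules at ωB97M-V/def2-TZVP//B3LYP-D3(BJ)/def2-SVP in the gas phase that comes to -6.8 kcal/mol. Next comes the free energy, where going from electronic energy to free energy (harmonic, 1 atm) at B3LYP-D3(BJ)/def2-SVP in the gas phase raises the barrier, counted from the separated molecules, by 14.5 kcal/mol. The computed result is a barrier in free energy (harmonic, 1 atm) above the separated molecules at ωB97M-V/def2-TZVP//B3LYP-D3(BJ)/def2-SVP in the gas phase that comes to 6.6 kcal/mol. What does another treatment of the low modes give? It yields a barrier in free energy (low modes after Grimme, 1 atm) above the separated molecules at ωB97M-V/def2-TZVP//B3LYP-D3(BJ)/def2-SVP in the gas phase that comes to 6.9 kcal/mol. The standard state is the remaining choice. At the other standard state the harmonic treatment has a barrier in free energy (harmonic, 1 M) above the separated molecules at ωB97M-V/def2-TZVP//B3LYP-D3(BJ)/def2-SVP in the gas phase that comes to 4.7 kcal/mol, and the other treatment has a barrier in free energy (low modes after Grimme, 1 M) above the separated molecules at ωB97M-V/def2-TZVP//B3LYP-D3(BJ)/def2-SVP in the gas phase that comes to 5.0 kcal/mol. The level of theory is varied next, on unchanged geometries: with the saddle point and the minima on both sides kept as optimised at B3LYP-D3(BJ)/def2-SVP, the barrier in electronic energy above the separated molecules in the gas phase comes to -11.7 kcal/mol at B3LYP-D3(BJ)/def2-SVP, -6.7 kcal/mol at B3LYP-D3(BJ)/def2-TZVP, -7.2 kcal/mol at M06-2X/def2-TZVP, -6.7 kcal/mol at ωB97X-D/6-311+G(d,p) and -7.8 kcal/mol at ωB97M-V/def2-TZVP. Each result can be set against the level of the geometry itself. With the same functional, in electronic energy in the gas phase, the change from B3LYP-D3(BJ)/def2-SVP to B3LYP-D3(BJ)/def2-TZVP//B3LYP-D3(BJ)/def2-SVP raises the barrier, counted from the separated molecules, by 5.0 kcal/mol. With a second functional, in electronic energy in the gas phase, the change from B3LYP-D3(BJ)/def2-SVP to M06-2X/def2-TZVP//B3LYP-D3(BJ)/def2-SVP raises the barrier, counted from the separated molecules, by 4.5 kcal/mol. With a third, in electronic energy in the gas phase, the change from B3LYP-D3(BJ)/def2-SVP to ωB97X-D/6-311+G(d,p)//B3LYP-D3(BJ)/def2-SVP raises the barrier, counted from the separated molecules, by 5.0 kcal/mol.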